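`C[CH:8]=[C:5]=O.CO[CH:6]=[C:1]=O`

What sits at the reacting atoms? You find a methyl group and one hydrogen on C8, and a methoxy group and one hydrogen on C6, as the drawn reaction shows: `C[CH:8]=[C:5]=O.CO[CH:6]=[C:1]=O>>CO[C@@H:6]1[C:5](=O)[C@@H:8](C)[C:1]1=O`. The step drawn here, read from left to right, is a [2+2] cycloaddition of two ketenes to a cyclobutane-1,3-dione. Start on the left, where you have two separate molecules. In methylketene, C8 and C5 are the two ketene carbons, and C5 is the one bearing oxygen. In methoxyketene, C6 and C1 are the ketene carbons, and C1 is the one bearing the carbonyl oxygen. And on the right? You have one molecule, a four-membered ring with two ketone groups. Which bonds are new? C8-C1 forms and C5-C6 forms, each joining the carbonyl carbon of one ketene to the substituted carbon of the other. What is gone? C8-C5 drops to a single bond, and C6-C1 drops to a single bond. C6 and C8 are stereocentres in the product, each drawn with a defined configuration.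

Energies, geometries and harmonic frequencies alike come from B3LYP-D3(BJ)/def2-SVP, gas phase; throughout this class two molecules become one; both reaction energies are differences between the separate, relaxed molecules of the two sides, product side less reactant side; free energies are for ideal gases at 298.15 K, each species at 1 atm. The correction of this step is +16.6 kcal/mol: its reaction energy is -34.6 kcal/mol in electronic energy and -18.0 kcal/mol in free energy. +13.8 kcal/mol is the entropy term by itself: two freely moving molecules have become one, which trades translation and rotation for vibration; the remaining +2.8 kcal/mol of the correction comes from zero-point energy and thermal enthalpy. Taking every class together, over 22,021 computed steps in which two molecules become one, none larger than 28 non-hydrogen atoms, the corrections centre on a median of +18.1 kcal/mol, with four in five between +16.1 kcal/mol and +19.7 kcal/mol; without a class to go by, the estimate is the electronic reaction energy plus 18.1 kcal/mol, give or take 2.0 kcal/mol. The margin is too narrow for some kinds of joining, though, whose correction is only about 15 kcal/mol. For the 52 steps counted in this class alone the correction has a median of +16.6 kcal/mol and spans +15.8 kcal/mol to +17.3 kcal/mol in four cases of five; the step told here stands inside that range. For a further step of the class: add 16.6 kcal/mol to its electronic reaction energy to obtain the one in free energy; margin 0.8 kcal/mol, that range's farthest reach from its median; both margins are on the correction between the two kinds of energy, neither on the level's own error. Here the rule by the count of molecules yields -16.5 kcal/mol and the calculation -18.0 kcal/mol: a gap of 1.5 kcal/mol, inside that rule's margin of 2.0 kcal/mol. The class's rule on this step: -34.6 kcal/mol plus 16.6 kcal/mol gives -18.0 kcal/mol, which is the computed value to the tenth; on this step the class's rule is the closer of the two.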